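`N#CC[N:7]=[N+:5]=[N-:3].CO/[CH:9]=[CH:8]\C`

How far along its path from the complex of the two molecules to the product does the saddle point of this step lie, how does that go with the reaction energy, and does this step go with its class?

The ring of atoms in which the bonds change holds five atoms at the saddle point, N7, N5, N3, C9 and C8, and the step as drawn is `N#CC[N:7]=[N+:5]=[N-:3].CO/[CH:9]=[CH:8]\C>>CO[C@H:9]1[N:3]=[N:5][N:7](CC#N)[C@H:8]1C`. As drawn, from left to right, this step is a 1,3-dipolar cycloaddition of an azide to an alkene.

The azide is the chain N7, N5, N3. N7 is the inner nitrogen, bonded to the carbon of a methylene group. N5 is the central nitrogen and carries a formal positive charge. N3 is the terminal nitrogen, carries a formal negative charge and bears no substituent. The methylene group on N7 carries a cyano group, which makes the substituent on N7 a cyanomethyl group. The alkene is an enol ether, and C8 and C9 are the two carbons of its double bond. C9 bears a methoxy group, joined through its oxygen, and one hydrogen. C8 bears a methyl group and one hydrogen.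

Two new bonds close the ring of the product. N7-C8 forms, joining the nitrogen that bears the cyanomethyl group to the carbon that bears the methyl group. N3-C9 forms, joining the terminal nitrogen to the carbon that bears the methoxy group. Nothing breaks as drawn. N7-N5 drops to a single bond, and C8-C9 drops to a single bond. N5-N3 is drawn as a double bond in both the azide and the product, and the formal charges on N5 and N3 are gone from the product. In the product N7 has three neighbours: N5, C8 and the methylene carbon. The methoxy group and the methyl group stay on their carbons, now neighbours in the ring, and C8 and C9 are both drawn with a defined configuration. The cyano group stands outside the bonds that change.

Counted from the complex of the two partners, the energies are electronic, at B3LYP-D3(BJ)/def2-SVP in the gas phase; how far a bond has come is measured by the share made of its change in Wiberg bond order from end to end of the path. 22.3 kcal/mol is the barrier, -20.5 kcal/mol the reaction energy. The saddle point has N7-C8 at 2.19 Å (bond order 0.31) and N3-C9 at 2.17 Å (bond order 0.34). 34%: so far, on the mean, the two forming bonds have come at the saddle point; over 434 steps of the class, computed alike, the median is 35%, and the middle eight tenths run from 26% to 39%: this step lies inside that span. Up to a reaction energy of -21.0 kcal/mol, their median, these steps make up the more downhill half, with saddle points at a median of 34%; the other half at 37%: in this class the bonds have come less far at the saddle points of the more downhill steps; this step is of the less downhill half. Three classes, computed alike and ordered by their median reaction energies, each with that median and, behind it, the median of how far the bonds have come at its saddle points: 166 steps of the kind an intramolecular Diels-Alder reaction: -36.3 kcal/mol, 35%; this step's own class, 434 steps: -21.0 kcal/mol, 35%; 42 steps of the kind a Chugaev elimination: +2.6 kcal/mol, 45%.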